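`O=[C:4]=[C:8](Cl)Cl.CC[C:2]#[C:7][Si](C)(C)C`

Let us start with what sits on the reacting atoms in the drawing. On one side we have a ketene: C4 carries the oxygen and is doubly bonded to C8, and C8 carries two chlorines. On the other side we have an alkyne, with an ethyl group on C2 and a trimethylsilyl group on C7. Here is the whole step on the board: `O=[C:4]=[C:8](Cl)Cl.CC[C:2]#[C:7][Si](C)(C)C>>CC[C:2]1=[C:7]([Si](C)(C)C)[C:8](Cl)(Cl)[C:4]1=O`.

The step drawn here, read from left to right, is a [2+2] cycloaddition of a ketene with an alkyne to a cyclobutenone.

We read the new connections off the product. C8-C7 forms, so the carbon with the silicon group ends up bonded to the carbon with the two chlorines. C4-C2 forms, so the carbon with the ethyl group ends up bonded to the carbon that keeps the oxygen. The product ring has four carbons: C2, C7, C8 and C4. C8-C4 drops to a single bond, and C2-C7 is drawn triple on the left and double on the right.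

What stands open for us? How high is the saddle point of this step above the separated molecules? How far does that number differ from one level to the next? And what is the reaction energy at each level?

The saddle point and the minima on both sides were optimised at B3LYP-D3(BJ)/def2-SVP, and each other level is a single point on those geometries. Energies are given in electronic energy at B3LYP-D3(BJ)/def2-SVP in the gas phase and a barrier is counted from the separated molecules, unless something else is named.

We write the shifts on the board before the barriers themselves, and we take the two levels with the same functional's name as a pair. From B3LYP-D3(BJ)/def2-SVP to B3LYP/def2-SVP//B3LYP-D3(BJ)/def2-SVP the barrier, counted from the separated molecules, rises by 11.8 kcal/mol; both barriers are in electronic energy in the gas phase. Next comes the remaining level on the board. From B3LYP-D3(BJ)/def2-SVP to PBE0-D3(BJ)/def2-SVP//B3LYP-D3(BJ)/def2-SVP the barrier, counted from the separated molecules, falls by 2.7 kcal/mol; both barriers are in electronic energy in the gas phase.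

Now we can put up the barriers, in the same order of levels, starting from the geometry's own. Our starting entry is a barrier that comes to 3.0 kcal/mol in electronic energy above the separated molecules at B3LYP-D3(BJ)/def2-SVP in the gas phase. Next to it we write a barrier that comes to 14.8 kcal/mol in electronic energy above the separated molecules at B3LYP/def2-SVP//B3LYP-D3(BJ)/def2-SVP in the gas phase. For the remaining level we write two entries, a barrier that comes to 0.3 kcal/mol in electronic energy above the separated molecules at PBE0-D3(BJ)/def2-SVP//B3LYP-D3(BJ)/def2-SVP in the gas phase and a barrier that comes to 8.9 kcal/mol in electronic energy above the complex of the two partners at PBE0-D3(BJ)/def2-SVP//B3LYP-D3(BJ)/def2-SVP in the gas phase. Keep basis-set superposition in mind: with a double-zeta basis, partners that sit close use each other's basis functions, so the complex and the saddle point both come out a few kcal/mol too low relative to the separated molecules.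

Now the other end of the path, the cyclobutenone against the two reactants. We start again from the geometry's own level with a reaction energy that comes to -55.1 kcal/mol in electronic energy between the separate, relaxed molecules of the two sides at B3LYP-D3(BJ)/def2-SVP in the gas phase. Beside it we write a reaction energy that comes to -44.3 kcal/mol in electronic energy between the separate, relaxed molecules of the two sides at B3LYP/def2-SVP//B3LYP-D3(BJ)/def2-SVP in the gas phase. And the board ends with a reaction energy that comes to -63.5 kcal/mol in electronic energy between the separate, relaxed molecules of the two sides at PBE0-D3(BJ)/def2-SVP//B3LYP-D3(BJ)/def2-SVP in the gas phase.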